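`c1coc(-c2cc[c:7]([N:2]=[N+:6]=[N-:4])[n:8]c2)n1>>c1coc(-c2cc[c:7]3[n:2][n:6][n:4][n:8]3c2)n1`

`C[Si](C)(C)Cc1cc[c:7]([N:2]=[N+:6]=[N-:4])[n:8]c1>>C[Si](C)(C)Cc1cc[c:7]2[n:2][n:6][n:4][n:8]2c1`

The pair shown is made of two reactions of a single class: each time, from left to right as drawn, an azide-tetrazole ring closure.

The oxazol-2-yl member and the (trimethylsilyl)methyl member share one reacting core: a six-membered pyridine ring with ring nitrogen N8, and beside it C7, which carries the azide chain N2, N6, N4. Left-hand side, each time: the open azide, with N2 bound to C7, N6 in the middle with a formal plus charge, and N4 at the free end with a formal minus charge. Right-hand side, each time: two fused rings, where a new five-membered ring of C7, N2, N6, N4 and N8 shares the C7-N8 edge with the six-membered ring. The right-hand side has one bond that the left-hand side lacks: N8-N4, which closes that ring. No bond is gone, and the two formal charges are gone.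

The one changed group: an oxazole ring joined through its carbon between oxygen and nitrogen in the oxazol-2-yl member, and a methylene bearing a trimethylsilyl group in the (trimethylsilyl)methyl member. On each side the group is attached to a ring carbon bound to neither C7 nor N8: one ring carbon stands between it and N8, two between it and C7.

At neither level is a structure relaxed again: reactants and products stand as optimised at B3LYP-D3(BJ)/def2-SVP; reaction energies are ranked with their signs, the more negative being the lower, and not ranked at 1.0 kcal/mol or less apart; for both members the reaction energy is taken between the reactant and the product, each at its lowest located minimum, right-hand side less left-hand side; neither the kind of energy nor the medium changes: each number is an electronic reaction energy in the gas phase.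

The reaction energies at B3LYP-D3(BJ)/def2-SVP are 2.1 kcal/mol (the oxazol-2-yl member) and 0.7 kcal/mol (the (trimethylsilyl)methyl member): a difference of 1.4 kcal/mol, and the (trimethylsilyl)methyl member lies lower.

At B3LYP-D3(BJ)/def2-TZVP the reaction energy of the oxazol-2-yl member is 2.2 kcal/mol and that of the (trimethylsilyl)methyl member 0.7 kcal/mol; the two differ by 1.5 kcal/mol, with the (trimethylsilyl)methyl member the lower.

The difference, the (trimethylsilyl)methyl member's reaction energy less the oxazol-2-yl member's, is what a formal exchange would cost or give: the (trimethylsilyl)methyl member's reaction forwards together with the oxazol-2-yl member's backwards.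

From B3LYP-D3(BJ)/def2-SVP to B3LYP-D3(BJ)/def2-TZVP, +0.1 kcal/mol is the shift of the oxazol-2-yl member's reaction energy and 0.0 kcal/mol that of the (trimethylsilyl)methyl member's; the difference between the two changes by 0.1 kcal/mol, from -1.4 kcal/mol to -1.5 kcal/mol.

In this class, where 447 pairs of 391 reactions are counted, signs aside, the median is 0.1 kcal/mol for a reaction energy's shift and 0.1 kcal/mol for a difference's change, and 0.3 kcal/mol bounds the change in eight pairs out of ten; a lower member can be named at B3LYP-D3(BJ)/def2-SVP in 162 pairs: at B3LYP-D3(BJ)/def2-TZVP the same member is lower in 153, the other in none, and the call is too close in 9; this pair was itself counted for the class.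

For a pair of the class that was not counted, no correction is applied: the difference at B3LYP-D3(BJ)/def2-SVP is taken over at B3LYP-D3(BJ)/def2-TZVP, and eight times out of ten that misses by 0.3 kcal/mol or less; in 153 of the 162 ranked pairs the lower member stays the same; in this class one reaction energy alone shifts no more than a difference changes: 0.1 kcal/mol against 0.1 kcal/mol in the median; agreement between the two settings is counted; the accuracy of either level is a separate matter.

The rule, applied to this pair, misses by 0.1 kcal/mol, within the 0.3 kcal/mol allowed; the ranking is the same both times: the (trimethylsilyl)methyl member lies lower at B3LYP-D3(BJ)/def2-SVP and at B3LYP-D3(BJ)/def2-TZVP.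

How often such an estimate holds was counted on some computed cases of the class; for further cases it may hold less often.

The reaction energies are better taken from ωB97M-V/def2-TZVP, which on the same geometries gives -5.2 kcal/mol for the (trimethylsilyl)methyl member and -3.7 kcal/mol for the oxazol-2-yl member. In electronic energy each step is therefore downhill, not uphill.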